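A student asks: how high is the barrier of this step, and does the answer depend on where I start counting?

Begin with the drawing, `CCC(=O)c1ccc([C:7]#[N+:3][S-:9])cc1.Cl[C:2]#[CH:1]>>CCC(=O)c1ccc(-[c:7]2[n:3][s:9][cH:1][c:2]2Cl)cc1`. C7 carries the aryl ring, and that ring bears a propanoyl group at the opposite position. C7 is joined to N3, and N3 to the terminal sulfur S9, which has a formal negative charge. In the partner, C2 bears the chlorine and C1 bears a hydrogen. Two bonds must form: C7-C2 and S9-C1. The product carries a five-membered ring holding nitrogen and sulfur side by side.

As drawn, from left to right, this step is a 1,3-dipolar cycloaddition of a nitrile sulfide to an alkyne.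

What might one say from the structures alone? The forecaster reasoned that nitrile sulfides were among the least stabilised linear dipoles. It expected the large, polarisable sulfur end to ask for slight distortion of the dipole. It judged that neither partner was strongly polarised. The forecaster concluded that orbital overlap should govern the step ahead of charge transfer. For the overall energy, the forecaster argued that two pi bonds were traded for two new sigma bonds. It reasoned that the dipole was a high-energy species with a weak nitrogen-sulfur linkage. The new ring should add stabilisation of its own.

Now for real energies, and the convention comes first: what follows is electronic energy at ωB97M-V/def2-TZVP on geometries from B3LYP-D3(BJ)/def2-SVP in the gas phase wherever nothing else is named, with each barrier counted from the separated molecules. The calculation arrives at a barrier in electronic energy above the separated molecules at ωB97M-V/def2-TZVP//B3LYP-D3(BJ)/def2-SVP in the gas phase that comes to 12.2 kcal/mol. The blind forecast of 14.0 kcal/mol for the barrier in electronic energy above the separated molecules at ωB97M-V/def2-TZVP//B3LYP-D3(BJ)/def2-SVP in the gas phase was 1.8 kcal/mol too high, which counts as a hit.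

You asked about the starting point, so take the second one, the complex that the two partners form. From there the climb comes to a barrier in electronic energy above the complex of the two partners at ωB97M-V/def2-TZVP//B3LYP-D3(BJ)/def2-SVP in the gas phase that comes to 17.8 kcal/mol. How far apart do the two zeros lie? Counted from the complex of the two partners the barrier in electronic energy at B3LYP-D3(BJ)/def2-SVP in the gas phase is 7.0 kcal/mol higher than counted from the separated molecules. One caution: in a basis of this size each partner borrows the other's basis functions once the two are close, which lowers the complex and the transition state by a few kcal/mol against the separated molecules (basis-set superposition).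

Now keep the geometries fixed and change the method and basis, which is the other thing that moves the quoted figure. On the geometries optimised at B3LYP-D3(BJ)/def2-SVP, the saddle point's and those of the minima on both sides, the barrier in electronic energy above the separated molecules in the gas phase comes to 8.6 kcal/mol at B3LYP-D3(BJ)/def2-SVP, 10.9 kcal/mol at B3LYP-D3(BJ)/def2-TZVP, 8.4 kcal/mol at PBE0-D3(BJ)/def2-SVP, 10.3 kcal/mol at PBE0-D3(BJ)/def2-TZVP and 12.2 kcal/mol at ωB97M-V/def2-TZVP. Take the changes one at a time, each against the level that supplied the geometries. In electronic energy in the gas phase, the change from B3LYP-D3(BJ)/def2-SVP to B3LYP-D3(BJ)/def2-TZVP//B3LYP-D3(BJ)/def2-SVP raises the barrier, counted from the separated molecules, by 2.3 kcal/mol. Next, in electronic energy in the gas phase, the change from B3LYP-D3(BJ)/def2-SVP to PBE0-D3(BJ)/def2-SVP//B3LYP-D3(BJ)/def2-SVP moves the barrier, counted from the separated molecules, by 0.3 kcal/mol, which counts as about the same. The remaining comparison combines both changes: in electronic energy in the gas phase, the change from B3LYP-D3(BJ)/def2-SVP to PBE0-D3(BJ)/def2-TZVP//B3LYP-D3(BJ)/def2-SVP raises the barrier, counted from the separated molecules, by 1.7 kcal/mol.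

And where does the step lead? The path ends with a -85.6 kcal/mol reaction energy in electronic energy between the minima at the two ends of the path at ωB97M-V/def2-TZVP//B3LYP-D3(BJ)/def2-SVP in the gas phase. The geometry's own level gives a -76.9 kcal/mol reaction energy in electronic energy between the minima at the two ends of the path at B3LYP-D3(BJ)/def2-SVP in the gas phase. The two sides taken apart give a -91.2 kcal/mol reaction energy in electronic energy between the separate, relaxed molecules of the two sides at ωB97M-V/def2-TZVP//B3LYP-D3(BJ)/def2-SVP in the gas phase. The blind forecast of -80.0 kcal/mol for the reaction energy in electronic energy between the separate, relaxed molecules of the two sides at ωB97M-V/def2-TZVP//B3LYP-D3(BJ)/def2-SVP in the gas phase was 11.2 kcal/mol too high.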